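The forecaster could see the structures and which bonds change, but it could not see a single energy or distance. Here is the step as drawn: `C1(=C/[C@H](C)C/C=C(/[C@H]([C@H](C)O)O)C)/CN2[C@@H:1](CCC2)[C@:8](C1)(C)[O:7][C:4](C)=[O:2]>>[O:7]=[C:4](C)[OH:2].C(/C[C@H](/C=C1/C[C:8](C)=[C:1]2N(C1)CCC2)C)=C(\[C@@H](O)[C@H](C)O)C`. This is a loss of acetic acid from an acetate.

Reading the drawing the way one reads a scheme at the desk, the acetate is attached to C8 through O7, and C8 also bears a methyl group. Its neighbour C1 bears H1 and is bonded to the ring nitrogen. O2 is the carbonyl oxygen of the acetate, bonded to C4. Between the two sides of the arrow, O2-H1 forms, O7-C8 and C1-H1 break, and C8-C1 rises to a double bond.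

The forecaster pictured O2 reaching over to take H1 from C1 in one concerted move. It reasoned that O7-C8 would stretch well ahead of the hydrogen transfer and leave C8 with cationic character. The forecaster thought that a tertiary C8 would support this charge well and keep the barrier down. It expected the nitrogen lone pair to lower the barrier somewhat by stabilising the developing double bond. The forecaster argued that the nitrogen would also withdraw a little next to the cationic centre. It reasoned that the ring would restrict the geometry and that this would cost some energy. The forecaster judged that the balance of these effects would give a fairly moderate barrier for a tertiary acetate. At the transition state it expected O7-C8 to be stretched a long way. It expected H1 to be only moderately displaced from C1.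

Now for the calculation. A neural network potential named OrbMol v2 supplied geometries and energies. The potential stands in for ωB97M-V with def2-TZVPD. A small network trained on like steps at the potential's target DFT level corrected each electronic energy. The scale is gas-phase electronic energy, from the path's first minimum.

This step has a 45.7 kcal/mol barrier. The blind guess of 38.0 kcal/mol for the barrier lay 7.7 kcal/mol too low. Across the whole step the calculation yields an energy change of -1.5 kcal/mol, between the path's two minima, where the products remain together as one complex. The barrier comes from one starting conformer.

On to the geometry, bond by bond. Wiberg bond orders were computed with GFN2-xTB.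

The bond that holds the acetate on C8 comes up next. The optimised structures have O7-C8 at 1.46 Å at the reactant end of the path and O7-C8 at 2.15 Å at the saddle point. The guess of 2.35 Å for O7-C8 ended up 0.20 Å too long. The same picture gives an O7-C8 bond order of 0.22.

Inside the acetate group, the two carbon-oxygen bonds at C4 trade character. The saddle point shows a C4-O2 bond order of 1.44 and a C4-O7 bond order of 1.49. The two ring carbons show a C8-C1 bond order of 1.27.

O2 is the atom that receives H1. In the calculation this contact has O2-H1 of length 1.47 Å in the transition state and O2-H1 at 0.98 Å in the path's last minimum. Its strength at the saddle point comes out as an O2-H1 bond order of 0.24 in the transition state.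

One bond remains, the one that holds H1 on C1. It has a C1-H1 bond order of 0.56. Its computed lengths are C1-H1 at 1.09 Å at the reactant end of the path and C1-H1 at 1.22 Å in the transition structure. The guess of 1.30 Å for C1-H1 came out 0.08 Å too long. Zero-point energy is missing from the electronic energies, while a hydrogen moves in this step.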